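A forecaster working blind saw the structures and the list of bonds that change. No number of the calculation was open to it: no energy, no distance, no bond order. The step it saw was this one: `Cl[C:9]1=[CH:7][CH:1]=[CH:2]C1.FC(F)C[CH:5]=[O:8]>>FC(F)C[C@H:5]1[C@@:9]2(Cl)C[C@H:2]([CH:1]=[CH:7]2)[O:8]1`. As drawn, from left to right, this step is a hetero-Diels-Alder reaction of a diene with a heterodienophile. Partner A is `Cl[C:9]1=[CH:7][CH:1]=[CH:2]C1`, which bears C1, C2, C7 and C9, and partner B is `[O:8]=[CH:5]CC(F)F`, which bears C5 and O8.

The drawing alone settles a good deal. Partner A is a five-membered ring with chlorine on C9 and a methylene group joining C9 to C2, and C9 and C2 are the two ends of the diene. Partner B carries a carbonyl group, C5 being its carbon and O8 its oxygen, with a difluoroethyl chain on C5. Two bonds form, C9-C5 and C2-O8. In the drawn product C7-C1 has become a double bond, while C9-C7, C1-C2 and C5-O8 are single bonds.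

How high the climb is, and how the transition state looks, cannot be read from the drawing, so the forecaster had to reason. The forecaster argued that a carbonyl group would be a poor two-atom partner for a diene. The forecaster judged that the two forming bonds should be quite unequal. It expected the diene terminus C9 to attack the electrophilic carbonyl carbon, and it expected C9-C5 to be well developed for that reason. The oxygen end was thought to be reluctant, so C2-O8 should stay long at the transition state. The chlorine on C9 was taken to raise the electron density at the attacking terminus (probably a mistake, since chlorine withdraws inductively from its own carbon), and the difluoroethyl group should make C5 a somewhat better electrophile. Neither effect was thought to be dramatic. The forecaster concluded that the barrier should stand somewhat above that of the all-carbon case. The forecaster pictured a central transition state, since one bond should be advanced while the other should not, and the overall closure should be intermediate. The carbon-oxygen distance should exceed the carbon-carbon distance at that point.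

Now the calculation. At the transition state the reacting atoms form a ring of six atoms, and the approach is exo. The optimised saddle point has a single imaginary frequency of 526i cm-1, and the path has a single stage.

The first question is the new carbon-carbon contact, where the structure shows a C9-C5 distance of 2.03 Å at the transition state. The forecast of 2.05 Å for C9-C5 was 0.02 Å too long, which counts as a hit. At the oxygen terminus the same structure has a C2-O8 distance of 2.04 Å. The forecast of 2.35 Å for C2-O8 was 0.31 Å too long. For comparison, the closed ring has a C9-C5 distance of 1.57 Å at the product end of the path and a C2-O8 distance of 1.46 Å.

Distances alone leave open how much bonding each contact carries. Here by bond order is meant the Wiberg bond order in the IAO basis, by charge the IAO charge, at B3LYP-D3(BJ)/def2-SVP. The two contacts carry a C9-C5 bond order of 0.47 at the transition state and a C2-O8 bond order of 0.35. The old framework of partner A shows a C7-C1 bond order of 1.48, a C9-C7 bond order of 1.30 and a C1-C2 bond order of 1.39, and the carbonyl group of partner B shows a C5-O8 bond order of 1.40. In the motion across the saddle point, C9-C5 makes up 67% of the stretching of the two forming bonds in the imaginary mode, and C2-O8 makes up 33% of the stretching of the two forming bonds in the imaginary mode. Measured along the path, C9-C5 stands at 50% of its change in bond order at the transition state, and C2-O8 stands at 38% of its change in bond order. On average the two forming bonds stand at 44% of their change in bond order. The blind forecast that the transition state would be central holds: the transition state is central.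

The charges add a further dimension to this structure. Between the two molecules, partner A has given up 0.24 e of charge at the transition state, and partner B has taken up 0.24 e of charge at the transition state. The carbonyl carbon C5 carries 0.27 e on C5 at the reactant end of the path and 0.15 e on C5 at the transition state. Its oxygen O8 carries -0.38 e on O8 at the reactant end of the path and -0.47 e on O8 at the transition state. The diene terminus C2 carries -0.14 e on C2 at the reactant end of the path and 0.01 e on C2 at the transition state.

The energies remain. The setting, unless another is named: electronic energy, ωB97M-V/def2-TZVP//B3LYP-D3(BJ)/def2-SVP, the gas phase, with a barrier measured from the separated molecules. For the frontier orbitals of the two partners, the gap from the HOMO of partner B to the LUMO of partner A at B3LYP-D3(BJ)/def2-SVP, 6.6 eV, is larger than the gap from the HOMO of partner A to the LUMO of partner B at B3LYP-D3(BJ)/def2-SVP, 4.7 eV. Between the two ends of the step stands a reaction energy of -14.5 kcal/mol at ωB97M-V/def2-TZVP//B3LYP-D3(BJ)/def2-SVP in the gas phase, in electronic energy, between the separate, relaxed molecules of the two sides. For the climb to the saddle point, the calculation gives a barrier of 20.1 kcal/mol at ωB97M-V/def2-TZVP//B3LYP-D3(BJ)/def2-SVP in the gas phase, in electronic energy, above the separated molecules. The blind forecast of 27.0 kcal/mol for the barrier in electronic energy above the separated molecules at ωB97M-V/def2-TZVP//B3LYP-D3(BJ)/def2-SVP in the gas phase was 6.9 kcal/mol too high.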